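Look first at the groups in `COc1cccc([C:3]#[N+:7][S-:1])c1.C[C:9]#[C:5]Br>>COc1cccc(-[c:3]2[n:7][s:1][c:9](C)[c:5]2Br)c1`. C3 carries the aryl ring, with its methoxy group in the meta position, and C3 is joined through N7 to S1, the end atom with the formal negative charge. On the alkyne, C5 bears the bromine and C9 bears the methyl group. The product is a five-membered ring that carries the aryl group, the bromine and the methyl group. Two bonds must form, C3-C5 and S1-C9.

The step drawn here, read from left to right, is a 1,3-dipolar cycloaddition of a nitrile sulfide to an alkyne.

From the structures one would expect the aryl group on C3 to steady the dipole and so lift the barrier slightly. The forecaster thought the bromine would make the alkyne a better acceptor and lower the barrier. The forecaster judged the dipole to be fragile and expected a large driving force from two new sigma bonds and an aromatic ring.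

How high is the climb? Barriers are counted from the separated molecules; unless something else is named they are given in electronic energy, in the gas phase, at ωB97M-V/def2-TZVP//B3LYP-D3(BJ)/def2-SVP. The calculation finds a barrier of 12.7 kcal/mol in electronic energy above the separated molecules at ωB97M-V/def2-TZVP//B3LYP-D3(BJ)/def2-SVP in the gas phase. The blind forecast of 17.0 kcal/mol for the barrier in electronic energy above the separated molecules at ωB97M-V/def2-TZVP//B3LYP-D3(BJ)/def2-SVP in the gas phase was 4.3 kcal/mol too high.

A synthetic chemist will want the other ways of quoting that same saddle point. With zero-point energy the step has a barrier of 13.2 kcal/mol in electronic energy with zero-point energy above the separated molecules at ωB97M-V/def2-TZVP//B3LYP-D3(BJ)/def2-SVP in the gas phase. Enthalpy brings a barrier of 13.0 kcal/mol in enthalpy above the separated molecules at ωB97M-V/def2-TZVP//B3LYP-D3(BJ)/def2-SVP in the gas phase. Free energy is the next kind, and the harmonic treatment gives a barrier of 24.5 kcal/mol in free energy (harmonic, 1 atm) above the separated molecules at ωB97M-V/def2-TZVP//B3LYP-D3(BJ)/def2-SVP in the gas phase.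

The treatment of low modes after Grimme places each vibration's entropy between that of a harmonic oscillator and that of a free rotor, closer to the rotor the softer the vibration, while zero-point energy and enthalpy stay harmonic. That treatment leaves a barrier of 25.8 kcal/mol in free energy (low modes after Grimme, 1 atm) above the separated molecules at ωB97M-V/def2-TZVP//B3LYP-D3(BJ)/def2-SVP in the gas phase.

The standard state is the last thing to change. The harmonic treatment then gives a barrier of 22.6 kcal/mol in free energy (harmonic, 1 M) above the separated molecules at ωB97M-V/def2-TZVP//B3LYP-D3(BJ)/def2-SVP in the gas phase. The low-mode treatment then gives a barrier of 23.9 kcal/mol in free energy (low modes after Grimme, 1 M) above the separated molecules at ωB97M-V/def2-TZVP//B3LYP-D3(BJ)/def2-SVP in the gas phase.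

Now to where the step leads. The path has a reaction energy in electronic energy between the minima at the two ends of the path at B3LYP-D3(BJ)/def2-SVP in the gas phase that comes to -72.4 kcal/mol. The same path has a reaction energy in electronic energy between the minima at the two ends of the path at ωB97M-V/def2-TZVP//B3LYP-D3(BJ)/def2-SVP in the gas phase that comes to -81.6 kcal/mol. The two sides have a reaction energy in electronic energy between the separate, relaxed molecules of the two sides at ωB97M-V/def2-TZVP//B3LYP-D3(BJ)/def2-SVP in the gas phase that comes to -88.6 kcal/mol. The blind forecast of -64.0 kcal/mol for the reaction energy in electronic energy between the separate, relaxed molecules of the two sides at ωB97M-V/def2-TZVP//B3LYP-D3(BJ)/def2-SVP in the gas phase was 24.6 kcal/mol too high.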